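`C=[C:1](C)[NH:2][CH:5](N)[N:4](C)C`

In the reactant, C5 bears three nitrogen atoms and one hydrogen, and N2, one of those nitrogens, links C5 to C1, which carries a methyl group and a methylene end on a carbon-carbon double bond: `C=[C:1](C)[NH:2][CH:5](N)[N:4](C)C>>[H]/[N:2]=[CH:5]/N.C=[C:1](C)[N:4](C)C`. A carbon-nitrogen bond forms, two carbon-nitrogen bonds break and a carbon-nitrogen single bond becomes a double bond: this pattern the step shares with the other members of its class, steps that start from one molecule, all from a public data set, all recomputed alike. Membership goes by the changing bonds and by which of them share an atom, not by what else the molecule bears; the largest member has 10 non-hydrogen atoms. The reactant is a single open-chain molecule, and two molecules stand on the product side. Its three nitrogen atoms differ as drawn: N2 bears one hydrogen and two carbon atoms, N4 bears two methyl groups besides C5, and the third is a primary amino group on C5. Between C1 and C5, the reacting atoms exchange partners. The N4-C1 bond forms, and N2-C1 breaks. C5-N4 breaks in the same step, and C5-N2 rises to a double bond. At the saddle point, N2, C1, N4 and C5 form a ring of four atoms. One product is the amidine `[H]/[N:2]=[CH:5]/N`, in which N2 bears one hydrogen and a double bond to C5, and C5 bears its hydrogen and the amino group. The other is the enamine `C=[C:1](C)[N:4](C)C`, in which the dimethylamino nitrogen N4 stands on C1 in the place of N2. Electronic energies in the gas phase, barriers from the minimum at the reactant end of the path; both levels on geometries from B3LYP-D3(BJ)/def2-SVP. Between B3LYP/def2-SVP and B3LYP-D3(BJ)/def2-SVP this step's barrier moves by -2.2 kcal/mol: from 73.4 kcal/mol to 71.2 kcal/mol. For that change the class's median is -0.7 kcal/mol over 162 steps computed alike; eight of ten lie between -1.6 kcal/mol and +0.2 kcal/mol; this step lies under the lower end of that span. The class's median move, -0.7 kcal/mol, is smaller than the allowance, so it is the allowance that counts; for a next step of this class computed alike, add the class's median to its barrier at B3LYP/def2-SVP and allow 0.9 kcal/mol either way for the barrier at B3LYP-D3(BJ)/def2-SVP: eight of ten or more of the counted steps lay inside. Left as it stands, this step's 73.4 kcal/mol at B3LYP/def2-SVP lies 2.2 kcal/mol from its barrier at B3LYP-D3(BJ)/def2-SVP; the sum with the median, 72.7 kcal/mol, is 1.5 kcal/mol off, outside the allowance. This step belongs to the 162 steps counted.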